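The reactant `Cc1[nH]nc(N)c1O` is a five-membered ring holding two adjacent nitrogen atoms and three carbons. With labels it reads `C[c:8]1[nH][n:1][c:6](N)[c:9]1O`. C8 carries the methyl group and is bonded to the ring nitrogen that bears a hydrogen. That nitrogen is bonded to N1, N1 to C6 with its amino group, C6 to C9 with its hydroxyl group, and C9 closes the ring back to C8. In the product, `C[C@:8]12N[N:1]1[C:6](N)=[C:9]2O`, C8 and N1 are joined directly. The bond C8-N1 forms across the ring, and it is the one new bond of the step. C8, N1 and the nitrogen between them then make a three-membered ring, fused along the new bond to a four-membered ring of C8, N1, C6 and C9. At the transition state the reacting atoms C8 and N1 likewise form a ring of three atoms with the bridging nitrogen. As drawn, the product keeps a single double bond, between C6 and C9, and C8 has become a carbon with four single bonds.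

How high does a barrier for such a closure lie, and what can be said of it before the case itself is treated? A group of related reactions offers a starting point.

What makes these reactions one class: C8-N1 forms, and C9-C8 and C9-C6 and C6-N1 change their bond order; one reactant molecule; the RGD1 data set, computed anew at B3LYP-D3(BJ)/def2-SVP. Nothing else is shared by rule. The numbers of the class are counted over the 43 reactions of this class from the RGD1 data set that we have computed anew, each with a path of our own that joins its two ends.

A convention for the energies is needed at this point: barriers are counted from the minimum at the reactant end of the path; unless something else is named they are given in electronic energy, in the gas phase, at ωB97M-V/def2-TZVP//B3LYP-D3(BJ)/def2-SVP. Over those reactions the count yields a median barrier of the class of 95.5 kcal/mol in electronic energy above the minimum at the reactant end of the path. The spread around this anchor is marked on one side by a 10th-percentile barrier of the class of 81.3 kcal/mol and on the other by a 90th-percentile barrier of the class of 104.3 kcal/mol. The same count returns a median reaction energy of the class of 72.7 kcal/mol in electronic energy.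

What does this give for the present reaction? Here the class card's estimate of 95.4 kcal/mol for the barrier in electronic energy above the minimum at the reactant end of the path at ωB97M-V/def2-TZVP//B3LYP-D3(BJ)/def2-SVP in the gas phase, made without this reaction, came out 2.9 kcal/mol too low. How reliable is this procedure over the group as a whole? The test yields a mean absolute error of 6.6 kcal/mol for the card's own estimate of the barrier in electronic energy (the median of the other members), each member left out in turn.

The reaction's own energies come next. For the closure of `Cc1[nH]nc(N)c1O` to `C[C@]12NN1C(N)=C2O` the calculation finds a barrier of 98.3 kcal/mol in electronic energy above the minimum at the reactant end of the path at ωB97M-V/def2-TZVP//B3LYP-D3(BJ)/def2-SVP in the gas phase. Between the two ends of the path it places a reaction energy of 73.4 kcal/mol in electronic energy between the minima at the two ends of the path at ωB97M-V/def2-TZVP//B3LYP-D3(BJ)/def2-SVP in the gas phase. As to where the saddle point lies along the path, the transition state is early.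

There remains the geometry of the new bond. How long is C8-N1 where the energy peaks? The group has a median C8-N1 length of 1.88 Å at the transition states of the class, with a 10th-percentile C8-N1 length of 1.82 Å. Carried over to this case, the class card's estimate of 1.88 Å for C8-N1 at the transition state, made without this reaction, came out 0.01 Å too short. The optimised saddle point of this reaction has C8-N1 at 1.89 Å at the transition state.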